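The forecaster had before it the drawn step, `COC[N:8]=[N+:5]=[N-:1].Brc1ccc([C:3]#[CH:4])cc1>>COC[n:8]1[n:5][n:1][c:3](-c2ccc(Br)cc2)[cH:4]1`, with the bonds that change, the level and the medium, and every number of the calculation stayed hidden from it. The step drawn here, read from left to right, is a 1,3-dipolar cycloaddition of an azide to an alkyne. Partner A is `COC[N:8]=[N+:5]=[N-:1]`, which bears N1, N5 and N8, and partner B is `[CH:4]#[C:3]c1ccc(Br)cc1`, which bears C3 and C4. In the drawing, N1 is the terminal nitrogen of the azide, N5 is its central nitrogen and N8 carries the methoxymethyl group. C3 bears the para-bromophenyl ring, and C4 bears the hydrogen of the alkyne. Two bonds form, N8-C4 and N1-C3. The product holds a ring of five atoms, three of them nitrogen and two of them carbon. In that ring, C3 is joined to N1 and to C4, and C4 is joined to N8.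

The forecaster reasoned that the oxygen one carbon away from the azide would leave it an ordinary alkyl azide. The forecaster judged the aryl alkyne poorly activated. The forecaster reasoned that the azide would have to bend and the alkyne would have to distort before the new bonds could form. The forecaster concluded that the barrier above the complex of the two partners should reflect that cost. The two forming bonds were expected to differ in length. The forecaster reasoned that N1-C3 should be the shorter forming bond on the mistaken premise that the aryl group could stabilize charge building up at C4, when it would instead stabilize charge at C3, the carbon that bears it. On that premise, N8-C4 should be the longer one at the substituted nitrogen N8. A strongly exothermic closure of the ring should place the transition state early along the path, with both new bonds still long.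

The calculation locates one saddle point between the two ends of the path. Along the path the bonds change in one stage, and the saddle point carries a single imaginary frequency of 408i cm-1. Here the level is ωB97M-V/def2-TZVP//B3LYP-D3(BJ)/def2-SVP in the gas phase, energies are told in enthalpy and a barrier is measured from the complex of the two partners, save where something else is named.

What do the two partners offer each other in their frontier orbitals? Partner A has the HOMO of partner A at -7.3 eV at B3LYP-D3(BJ)/def2-SVP and the LUMO of partner A at -0.8 eV at B3LYP-D3(BJ)/def2-SVP. Partner B has the HOMO of partner B at -6.5 eV at B3LYP-D3(BJ)/def2-SVP and the LUMO of partner B at -1.4 eV at B3LYP-D3(BJ)/def2-SVP. Between the two partners lie a gap of 5.9 eV from the HOMO of partner A to the LUMO of partner B at B3LYP-D3(BJ)/def2-SVP and a gap of 5.7 eV from the HOMO of partner B to the LUMO of partner A at B3LYP-D3(BJ)/def2-SVP.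

What does it cost to bring the partners to the saddle point? Concerning distortion, the electronic distortion energy of partner A at B3LYP-D3(BJ)/def2-SVP in the gas phase, 17.4 kcal/mol, is larger than that of partner B, 9.4 kcal/mol. The 17.4 kcal/mol of electronic energy to distort partner A, the 9.4 kcal/mol of electronic energy to distort partner B and the electronic interaction energy of -12.5 kcal/mol between them add up to the barrier of 14.3 kcal/mol in electronic energy above the separated molecules at B3LYP-D3(BJ)/def2-SVP in the gas phase. The next question is the climb from the complex of the two partners. The step faces a 23.5 kcal/mol barrier in enthalpy above the complex of the two partners at ωB97M-V/def2-TZVP//B3LYP-D3(BJ)/def2-SVP in the gas phase; the blind forecast of 24.0 kcal/mol for the barrier in enthalpy above the complex of the two partners at ωB97M-V/def2-TZVP//B3LYP-D3(BJ)/def2-SVP in the gas phase proved 0.5 kcal/mol too high, which counts as a hit. Ring closure then delivers a reaction energy that comes to -66.4 kcal/mol in enthalpy between the minima at the two ends of the path at ωB97M-V/def2-TZVP//B3LYP-D3(BJ)/def2-SVP in the gas phase.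

What do the two new bonds look like at the saddle point? The optimised structure has N8-C4 measuring 2.14 Å at the transition state. The forecast of 2.30 Å for N8-C4 proved 0.16 Å too long. The other forming bond shows N1-C3 measuring 2.27 Å, and the forecast of 2.15 Å for N1-C3 proved 0.12 Å too short, which counts as a hit. N1-C3 at the transition state, 2.27 Å, is longer than N8-C4, 2.14 Å. The forecast that N1-C3 would be the shorter forming bond did not hold. The finished ring has N8-C4 measuring 1.36 Å at the product end of the path and N1-C3 measuring 1.37 Å.

How far have the bonds come at the saddle point? The bond orders are of Wiberg's kind, in the IAO basis and the charges are IAO charges, at B3LYP-D3(BJ)/def2-SVP. The two new bonds carry an N8-C4 bond order of 0.30 at the transition state and an N1-C3 bond order of 0.26. The multiple bonds drawn in the azide and the alkyne stand at an N8-N5 bond order of 1.44, an N5-N1 bond order of 2.16 and a C4-C3 bond order of 2.48. N8-C4 has made 24% of its change in bond order, and N1-C3 has made 20% of its change in bond order. N8-C4 and N1-C3 are about equally far along at the transition state, with a synchronicity of 0.93 at the transition state. On average the two forming bonds stand at 22% of their change in bond order at the transition state. The blind forecast that the transition state would be early holds: the saddle point is early.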